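The forecaster could see the structures, the bonds that change, the level and the medium, but it saw no number from the calculation. The reaction as drawn is `[H]/N=[C:9](/N)[CH3:6].C[N:2](C)[OH:7]>>[H]/N=[C:9](/N)[N+:2](C)(C)[O-:7].[CH4:6]`. Partner A is `C[N:2](C)[OH:7]`, which bears N2, H7 and O7, and partner B is `[H]/N=[C:9](\[CH3:6])N`, which bears C6 and C9. In partner B, C9 carries the methyl carbon C6, an amino nitrogen and a doubly bonded nitrogen that bears one hydrogen. In partner A, N2 carries two methyl groups and O7, and O7 carries H7. Four bonds change: N2-C9 and H7-C6 form, and C6-C9 and O7-H7 break. Two bonds thus form and two break. On the right side of the reaction, C9 keeps both its nitrogens and has exchanged C6 for N2. The carbon C6 leaves with H7 as methane. N2 ends with a formal positive charge, and O7 ends with a formal negative charge.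

The forecaster pictured one motion in which N2 would attack C9 and the departing methyl would take H7 from O7. The forecaster reasoned that methyl would be a very poor leaving group. It argued that the new carbon-hydrogen bond would form on a fragment with little carbanionic stabilisation. The forecaster thought that N2 would enter a positively charged state next to its two methyl groups. The forecaster thought that the two nitrogens on C9 could lend some electron density to that carbon. It concluded that nothing in the structure would stabilise the departing methyl. The forecaster inferred a figure for the barrier from these points. The forecaster judged that the products were unlikely to lie far below the complex of the partners and might lie above it. The transition state should therefore be late, with a geometry close to that of the products. C6-C9 should already be long at that point, and N2-C9 should be close to formed. In the forecaster's view the nitrogen would be essentially attached and the methyl essentially detached.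

Energies are given in electronic energy at ωB97M-V/def2-TZVP//B3LYP-D3(BJ)/def2-SVP in the gas phase, unless something else is named, and a barrier is counted from the complex of the two partners. The opening question is the height of the climb. On the geometries optimised at B3LYP-D3(BJ)/def2-SVP, the saddle point's and those of the minima on both sides, the barrier in electronic energy above the complex of the two partners in the gas phase comes to 70.3 kcal/mol at B3LYP-D3(BJ)/def2-SVP, 70.6 kcal/mol at M06-2X/def2-TZVP and 72.7 kcal/mol at ωB97M-V/def2-TZVP. The blind forecast of 68.0 kcal/mol for the barrier in electronic energy above the complex of the two partners at ωB97M-V/def2-TZVP//B3LYP-D3(BJ)/def2-SVP in the gas phase came out 4.7 kcal/mol too low. The step as a whole comes with a 19.7 kcal/mol reaction energy in electronic energy between the minima at the two ends of the path at ωB97M-V/def2-TZVP//B3LYP-D3(BJ)/def2-SVP in the gas phase.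

What does each partner pay to reach the geometry of the saddle point? The electronic distortion energy of partner A at B3LYP-D3(BJ)/def2-SVP in the gas phase, 12.0 kcal/mol, is smaller than that of partner B, 82.3 kcal/mol. Opposite this cost stands an electronic interaction energy of -36.1 kcal/mol between the two distorted partners at the transition state at B3LYP-D3(BJ)/def2-SVP in the gas phase.

The lengths of the changing bonds come next, beginning with the one that joins partner A to partner B. The path closes with N2-C9 measuring 1.57 Å at the product end of the path, and the saddle point has N2-C9 measuring 1.70 Å at the transition state. The forecast of 1.75 Å for N2-C9 came out 0.05 Å too long, which counts as a hit. Across the carbon-carbon bond that breaks, the computed structures have C6-C9 measuring 1.51 Å at the reactant end of the path and C6-C9 measuring 2.20 Å at the transition state. The forecast of 2.15 Å for C6-C9 came out 0.05 Å too short, which counts as a hit. H7 moves from O7 to C6 in the same step. On the oxygen side stand O7-H7 measuring 0.98 Å at the reactant end of the path and O7-H7 measuring 1.09 Å at the transition state. On the carbon side stand H7-C6 measuring 1.56 Å and H7-C6 measuring 1.10 Å at the product end of the path.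

The charges are IAO charges and the bond orders are of Wiberg's kind, in the IAO basis, at B3LYP-D3(BJ)/def2-SVP. Partner A offers the HOMO of partner A at -6.1 eV at B3LYP-D3(BJ)/def2-SVP, and partner B offers the LUMO of partner B at 0.9 eV at B3LYP-D3(BJ)/def2-SVP. The gap from the HOMO of partner A to the LUMO of partner B at B3LYP-D3(BJ)/def2-SVP, 7.1 eV, is smaller than the gap from the HOMO of partner B to the LUMO of partner A at B3LYP-D3(BJ)/def2-SVP, 7.7 eV. Partner A has given up 0.34 e of charge at the transition state, and partner B has taken up 0.34 e of charge at the transition state.

How far has each of the four bonds come at the saddle point? The bond order of N2-C9 at the transition state, 0.62, is larger than that of H7-C6, 0.29. The bond order of C6-C9 at the transition state, 0.37, is smaller than that of O7-H7, 0.57. N2-C9 stands at 79% of its change in bond order at the transition state, and C6-C9 stands at 63% of its change in bond order. H7-C6 stands at 30% of its change in bond order, and O7-H7 stands at 27% of its change in bond order. The path runs in one stage, and along the path N2-C9 changes before H7-C6. The four changes share a synchronicity of 0.72 at the transition state. On average the four forming and breaking bonds stand at 50% of their change in bond order at the transition state. The blind forecast that the transition state would be late does not hold: the saddle point is central.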